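Start at the reactant end, with the two partners as drawn: `C[N+:7](=[CH2:4])[N-:5]C(=O)C(F)(F)F.CC(=O)O[CH:6]=[CH2:1]>>CC(=O)O[C@H:6]1[CH2:4][N:7](C)[N:5](C(=O)C(F)(F)F)[CH2:1]1`.

As drawn, from left to right, this step is a 1,3-dipolar cycloaddition of an azomethine imine to an alkene.

Reading the left partner, `[CH2:4]=[N+:7](C)[N-:5]C(=O)C(F)(F)F`, atom by atom: the reacting chain is C4, N7, N5. C4 is a methylene end, double-bonded to N7. N7 carries the positive formal charge and a methyl group. N5 carries the negative formal charge and holds the trifluoroacetyl group through its carbonyl carbon. The right partner, `[CH2:1]=[CH:6]OC(C)=O`, has a double bond between C6 and C1. C6 bears the acetoxy group and one hydrogen; C1 is a methylene end.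

The drawing pairs the ends of the two partners: C4 goes with C6, and N5 goes with C1. So the new bonds are C4-C6 and N5-C1, and two bonds form in all. C4-N7 drops to a single bond. C6-C1 drops to a single bond as well.

The product as drawn, `CC(=O)O[C@H:6]1[CH2:4][N:7](C)[N:5](C(=O)C(F)(F)F)[CH2:1]1`, has a five-membered ring with two nitrogens side by side, and it carries no formal charges. Going round that ring from the acetoxy carbon, the atoms run C6, C4, N7, N5, C1, and C1 closes back onto C6. N7 keeps its methyl group, N5 keeps its trifluoroacetyl group, and C6 keeps the acetoxy group and is a stereocentre as drawn.

Conventions for these notes, so that I can read them later. Here the level is B3LYP-D3(BJ)/def2-SVP in the gas phase, energies are told in electronic energy and a barrier is measured from the complex of the two partners, save where something else is named. The bond orders are of Wiberg's kind, in the IAO basis.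

Now look at the two pairs of atoms that have to meet, C4 with C6 and N5 with C1: at 27% of the stretch of the path in which the bonds change, the electronic energy at B3LYP-D3(BJ)/def2-SVP in the gas phase is 14.3 kcal/mol above the complex of the two partners, with C4-C6 at 2.39 Å (bond order 0.17), N5-C1 at 2.49 Å (0.12).

Where does the transition state lie? The transition state is reached at 47% of the stretch of the path in which the bonds change.

How high is it? The calculation gives an 18.2 kcal/mol barrier in electronic energy above the complex of the two partners at B3LYP-D3(BJ)/def2-SVP in the gas phase. Beside it stands a 20.0 kcal/mol barrier in electronic energy above the complex of the two partners at ωB97M-V/def2-TZVP//B3LYP-D3(BJ)/def2-SVP in the gas phase.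

The shape of this transition state is exo.

How far have the two forming bonds come there? The two forming bonds have made 38% of their change in bond order at the transition state, on average: by that measure (under 40% early, over 60% late) it is early; where it lies on the way, in per cent of the stretch, is another measure.

Along the path the bonds change in one stage.

Back to C4-C6 and N5-C1 once more: at 51% of the stretch of the path in which the bonds change, the electronic energy at B3LYP-D3(BJ)/def2-SVP in the gas phase is 18.0 kcal/mol above the complex of the two partners, with C4-C6 at 2.04 Å (bond order 0.50), N5-C1 at 2.25 Å (0.34).

The path goes on beyond the point at 51% of that stretch: the energy there is still 47.2 kcal/mol above the minimum at the product end of the path.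

The whole step comes to a -29.2 kcal/mol reaction energy in electronic energy between the minima at the two ends of the path at B3LYP-D3(BJ)/def2-SVP in the gas phase.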